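Which of the two new bonds on the cyano group starts to change first? I begin with the drawing: `c1csc([C:3]#[N+:5][O-:8])c1.CN(C)C(=O)[C:6]#[N:1]>>CN(C)C(=O)[c:6]1[o:8][n:5][c:3](-c2cccs2)[n:1]1`. The step drawn here, read from left to right, is a 1,3-dipolar cycloaddition of a nitrile oxide to a cyano group. Partner A is `[O-:8][N+:5]#[C:3]c1cccs1`, which bears C3, N5 and O8, and partner B is `CN(C)C(=O)[C:6]#[N:1]`, which bears N1 and C6.

I read partner A. C3 is triple-bonded to N5, N5 is bonded to O8, and the drawing puts a formal plus on N5 and a formal minus on O8. C3 also carries the thiophene ring. Now partner B. C6 is triple-bonded to N1, and C6 also carries the dimethylamide group. Two bonds form: C3-N1 and O8-C6. Nothing is drawn as breaking. Going round the new ring, I meet C6, O8, N5, C3 and N1.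

So the questions are clear. How long are the forming bonds at the saddle point? How far has each come? What has happened by then to the bonds already there? How high is the climb?

I take the geometry. The optimised structure has lengths of 1.98 Å for C3-N1 and 2.24 Å for O8-C6 at the transition state. The finished ring has C3-N1 at 1.38 Å at the product end of the path and O8-C6 at 1.34 Å.

Next I need a yardstick for progress. The bond orders are of Wiberg's kind, in the IAO basis and the charges are IAO charges, at B3LYP-D3(BJ)/def2-SVP. C3-N1 stands at 29% of its change in bond order at the transition state, and O8-C6 stands at 19% of its change in bond order. Now the bonds already in place. The saddle point holds N5-O8 with a bond order of 1.35, C3-N5 with a bond order of 2.03 and N1-C6 with a bond order of 2.57.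

Where does that place the saddle point on the road from reactants to product? On average the two forming bonds stand at 24% of their change in bond order, and this is an early transition state. Is there an intermediate on the way? Along the path the bonds change in one stage. That leaves my opening question. Along the path C3-N1 changes before O8-C6. I also note a synchronicity of 0.78 at the transition state.

Which way do the electrons lean between the two partners? I compare the frontier orbitals. The gap from the HOMO of partner B to the LUMO of partner A at B3LYP-D3(BJ)/def2-SVP, 5.8 eV, is larger than the gap from the HOMO of partner A to the LUMO of partner B at B3LYP-D3(BJ)/def2-SVP, 4.8 eV.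

Now the height. Here the level is ωB97M-V/def2-TZVP//B3LYP-D3(BJ)/def2-SVP in the gas phase, energies are told in electronic energy and a barrier is measured from the complex of the two partners, save where something else is named. The calculation gives a barrier that comes to 19.5 kcal/mol above the complex of the two partners, in electronic energy at ωB97M-V/def2-TZVP//B3LYP-D3(BJ)/def2-SVP in the gas phase.

What does it cost to bend each partner into shape, and what comes back from their contact? The 23.2 kcal/mol of electronic energy to distort partner A, the 2.4 kcal/mol of electronic energy to distort partner B and the electronic interaction energy of -17.2 kcal/mol between them add up to the barrier of 8.4 kcal/mol in electronic energy above the separated molecules at B3LYP-D3(BJ)/def2-SVP in the gas phase.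

Last question: where does the step end? It ends with a reaction energy of -50.6 kcal/mol between the minima at the two ends of the path, in electronic energy at ωB97M-V/def2-TZVP//B3LYP-D3(BJ)/def2-SVP in the gas phase.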